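The reactant `O=[C:8]1[CH:5]=[C:1](c2ncco2)[C@H:6]1Cl` is a cyclobutenone: a four-membered ring of carbon atoms that holds one ketone and one carbon-carbon double bond. The carbonyl carbon is C8. On one side of it stands C5, which bears one hydrogen and is joined to C1 by the ring double bond. C1 carries the oxazole ring, attached through the carbon that lies between the nitrogen and the oxygen of that ring. On the other side of C8 stands C6, which bears chlorine and one hydrogen and is joined to C1 by a single bond. The chlorine and the oxazole ring thus stand on neighbouring ring atoms, and C6 is the one stereocentre of the reactant.

The step as drawn is `O=[C:8]1[CH:5]=[C:1](c2ncco2)[C@H:6]1Cl>>O=[C:8]=[CH:5]/[C:1](c1ncco1)=[CH:6]\Cl`. No bond forms in it and one bond breaks: C8-C6 breaks, the single bond between the carbonyl carbon and the chlorine-bearing carbon. The four carbons then make an open chain in the order C8, C5, C1, C6. Along that chain C8-C5 rises to a double bond, C5-C1 drops to a single bond and C1-C6 rises to a double bond. C8 now carries two double bonds, one to oxygen and one to C5, and this is the ketene unit of the product `O=[C:8]=[CH:5]/[C:1](=[CH:6]\Cl)c1ncco1`. The far end of the chain is a chlorine-bearing alkene; as drawn, the chlorine on C6 stands cis to C5 and trans to the oxazole ring, and C6 is a stereocentre no longer.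

Each number in a solvent rests on single points at the gas-phase geometries, in electronic energy at B3LYP-D3(BJ)/def2-SVP, and is set against the gas phase; the barrier is counted from the minimum at the reactant end of the path; up to 0.5 kcal/mol counts as about the same. The calculation gives this ring opening a barrier of 31.4 kcal/mol in the gas phase. The conductor-like model raises the barrier by 1.9 kcal/mol in acetonitrile and raises it by 1.0 kcal/mol in toluene. SMD raises the barrier by 2.4 kcal/mol in acetonitrile and raises it by 1.6 kcal/mol in toluene. For toluene SMD leaves the barrier 0.6 kcal/mol above the conductor-like model's, the larger of the two gaps between the models. Reactant and product are isomers, with the chlorine on C6 and the oxazole ring on C1 in each of them. By charge is meant the IAO charge. The labelled atoms are the four carbons of the drawn ring, C8, C5, C1 and C6: at them C8-C6 breaks, C8-C5 rises to a double bond, C1-C6 rises to a double bond and C5-C1 drops to a single bond. Signs aside, the labelled atoms bear 0.22 e more charge at the transition state than at the reactant end of the path. Of every 100 steps computed alike whose labelled atoms bear over 0.10 e more charge, signs aside, at the transition state, acetonitrile in the conductor-like model lowers the barrier in 64, leaves it about the same in 20 and raises it in 16: this step is one of the 16 with the higher barrier; in SMD acetonitrile raises this step's barrier.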